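How far along its path does the saddle point of this step lie, and does that go with the other steps of its class?

Let us take it slowly and start with what the drawing shows at the reacting atoms: `[BH3-:8][NH3+:3].C[C:6](CC1CCC1)=[O:4]>>[BH2:8][NH2:3].C[C@@H:6](CC1CCC1)[OH:4]`. On the left, `[BH3-:8][NH3+:3]` has boron B8 joined directly to nitrogen N3. B8 carries three hydrogens, H8 among them, and N3 carries three hydrogens, H3 among them. As drawn, B8 has a formal negative charge and N3 a formal positive charge. The partner on the left is `C[C:6](=[O:4])CC1CCC1`, a ketone. Its carbonyl carbon C6 is double-bonded to O4 and has two carbon neighbours: a methyl group on one side and a methylene group on the other. That methylene group links on to a cyclobutyl group, a ring of four carbon atoms joined by single bonds. In this drawing C6 carries no hydrogen, and O4 carries none either.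

As drawn, from left to right, this step is a transfer of two hydrogens from an amine borane to a carbonyl group.

Now follow the labels across the arrow. H8 starts on B8 and ends on C6, so B8-H8 breaks and H8-C6 forms. H3 starts on N3 and ends on O4, so H3-N3 breaks and H3-O4 forms. That makes two bonds that form and two that break, all in the same step, and each hydrogen goes to its own atom of the carbonyl group: H8 to the carbon, H3 to the oxygen. C6-O4 drops to a single bond.

On the right, `C[C@H:6]([OH:4])CC1CCC1` is an alcohol. C6 now bears the former H8, the hydroxyl oxygen O4 with the former H3 on it, the methyl group, and the methylene group with its cyclobutyl ring. Those are four different groups, and the drawing gives C6 one defined configuration. The other product, `[BH2:8][NH2:3]`, has B8 still joined to N3, with two hydrogens on each atom and no formal charge drawn on either. Keep four atoms in view along with the two travelling hydrogens: B8 and N3, which give them up, and C6 and O4, which receive them.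

At B3LYP-D3(BJ)/def2-SVP in the gas phase: electronic energies, counted from the complex of the two partners; a bond's progress is the share made of its change in Wiberg bond order between the path's two ends. 13.7 kcal/mol up to the saddle point, -13.3 kcal/mol from end to end of the path. The saddle point in numbers: H3-O4 1.30 Å (bond order 0.34), H8-C6 1.41 Å (bond order 0.40), H3-N3 1.18 Å (bond order 0.55) and B8-H8 1.36 Å (bond order 0.53). On the mean the four forming and breaking bonds have come 39% of their way at the saddle point; the 97 steps of its class computed alike show a median of 38%, eight of ten between 35% and 41%: this step lies inside that span. Cut in two at their median reaction energy, -15.3 kcal/mol, these steps stand so: the more downhill half has its saddle points at a median of 38%, the other half at 39%: within a point of each other: in this class the two halves do not part; this step is of the less downhill half. Three classes computed alike, in the order of their median reaction energies, each with that median and with the median of how far the bonds have come at its saddle points: 67 steps of the kind a diimide reduction of an alkyne: -89.5 kcal/mol, 15%; this step's own class, 97 steps: -15.3 kcal/mol, 38%; 632 steps of the kind an electrocyclic ring opening of a cyclobutenone to a vinylketene: -1.5 kcal/mol, 59%. A next step of this step's class has 3 points to allow for around the class's median: eight of ten or more of its steps keep within that.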